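A: The forecaster thought of two neutral molecules giving a cation and an anion as soon as it saw the drawing: `[n:2]1cnc(N)c2c1n(cn2)[C@@]1(F)C[C@]1(C)CO.C[CH2:5][Br:3]>>[CH2:5]([n+:2]1c2c(ncn2[C@@]2([C@](CO)(C)C2)F)c(N)nc1)C.[Br-:3]`.

B: What class of step is that?

A: What happens here is a halide displacement at carbon by a pyridine-type ring nitrogen.

B: Which atoms are involved?

A: N2 is a nitrogen of the six-membered ring of the substrate, and C5 is the methylene carbon of the bromoethane. N2-C5 forms and C5-Br3 breaks. The substrate also has an amino group on the six-membered ring and a three-membered ring that bears a fluorine.

B: What did the forecaster make of the two charges?

A: It reasoned that only the attraction within the ion pair would support them. It expected a strongly polar transition state that would pay for this in the barrier.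

B: Would the substrate offer any help?

A: The forecaster reasoned that the amino group would push electron density into the ring and help N2. It judged that the fluorocyclopropyl group would withdraw density and hinder the approach to N2. It expected a further penalty from the methyl group on C5. It assumed an extra free-energy cost for bringing two molecules together.

B: And the shape of the transition state?

A: The forecaster reasoned that the bromide should carry nearly a full charge. It expected C5-Br3 to be greatly stretched beyond its normal length. It expected N2-C5 to be substantially formed, though somewhat long because of the group near N2.

B: How high does the barrier lie?

A: For the energy, barriers start from the isolated molecules, in gas-phase free energy (low modes treated after Grimme, 298 K, 1 atm), unless said otherwise. The neural network potential OrbMol v2 yielded energies and geometries. This step carries a 39.1 kcal/mol barrier; the blind forecast of 39.0 kcal/mol for the barrier came out 0.1 kcal/mol too low. The barrier rests on one initial conformer.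

B: What about the two bonds at the transition state?

A: For the bonds, GFN2-xTB yielded the Wiberg bond orders and the charges. The computed structure shows an N2-C5 bond order of 0.32 at the saddle and a C5-Br3 bond order of 0.52.

B: Now the lengths, with the bond to nitrogen.

A: The calculation places N2-C5 at 1.50 Å at the product end of the path, against N2-C5 at 2.01 Å at the transition state. The guess of 2.00 Å for N2-C5 was 0.01 Å too short.

B: And the bond to bromine?

A: Here the computed structures show C5-Br3 of length 1.96 Å at the start of the path, against C5-Br3 at 2.56 Å at the saddle. The forecast of 2.58 Å for C5-Br3 was 0.02 Å too long. The potential imitates ωB97M-V/def2-TZVPD.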